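`C[N:9]=[N+:8]=[N-:5].C[C:7]([N+](=O)[O-])=[CH2:4]`

The bonds to be made are N9-C4, which forms between the methyl-bearing end of the azide and the methylene end of the alkene, and N5-C7, which forms between the unsubstituted end of the azide and the substituted carbon of the alkene; no bond breaks outright, while C4-C7 drops to a single bond and N9-N8 drops to a single bond. The azide is methyl azide, `C[N:9]=[N+:8]=[N-:5]`. Its three nitrogen atoms stand in a chain, N9, N8 and N5, with a double bond drawn between each neighbouring pair. The central atom N8 carries a formal positive charge and the end atom N5 a formal negative charge. A methyl group sits on N9, and N5 bears no group at all. The alkene partner is `C[C:7]([N+](=O)[O-])=[CH2:4]`. Its methylene carbon C4 carries two hydrogens and no other group. Its other alkene carbon, C7, carries a methyl group and a nitro group, both bonded directly to this reacting atom. The product is `C[N:9]1[N:8]=[N:5][C@:7](C)([N+](=O)[O-])[CH2:4]1`, and its plain structure is `CN1C[C@@](C)([N+](=O)[O-])N=N1`. It contains a five-membered ring of three nitrogen atoms and two carbon atoms. In that ring the chain of nitrogens survives, with a double bond drawn between N8 and N5. The methyl group of the azide remains on N9, now a ring atom bonded to the methylene carbon C4. The methyl and nitro groups both remain on C7, which has become a stereocentre, bonded to N5, to C4 and to these two groups. The formal charges on the azide chain are gone from the drawn ring, and the nitro group keeps its own.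

For this reaction's class there is a card, counted over 46 reactions that we computed ourselves; as drawn, each is a 1,3-dipolar cycloaddition of an azide to an alkene, and each has a path that joins its two ends; all of them are computed here along the path that bonds the substituted carbon of the alkene to the terminal nitrogen of the azide, and pair an azide with a 1,1-disubstituted alkene. Energies are electronic energies at ωB97M-V/def2-TZVP//B3LYP-D3(BJ)/def2-SVP in the gas phase; a barrier counts from the separated molecules. The card's barriers have a median of 19.2 kcal/mol; eight of ten lie between 15.7 kcal/mol and 22.0 kcal/mol. Tried on its own members, each left out in turn, the median of the others misses the calculated barrier by 2.5 kcal/mol on the mean; 33% of these estimates lie within two kcal/mol. Left out in its turn, this reaction is given 19.2 kcal/mol. The barrier from the calculation itself is 15.2 kcal/mol. Against the card's middle eight tenths this barrier lies under the span's lower end. The estimate is 4.0 kcal/mol too high; this miss is larger than the card's mean error, 2.5 kcal/mol. At the saddle point, for N9-C4 eight of ten of the card's reactions have 2.02 Å to 2.18 Å, the card estimates 2.14 Å, and the calculation gives 2.03 Å; for N5-C7 eight of ten of the card's reactions have 2.14 Å to 2.28 Å, the card estimates 2.18 Å, and the calculation gives 2.27 Å. As judged by how far its bonds have changed, the saddle point is early.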